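`O=[C:4]1[CH:5]=[C:8](F)[CH2:7]1`

The reactant is a four-membered ring with three different kinds of carbon around a single ring double bond. C4 carries the carbonyl oxygen, C5 carries one hydrogen, C8 carries the fluorine, and C7 is a methylene group. C7 therefore stands between the carbonyl carbon and the fluorine-bearing carbon, and the fluorine lies on the alkene carbon next to that methylene group. The carbonyl carbon and the fluorine-bearing carbon are not bonded to each other; C5 and C7 link them on the two sides of the ring.

The step as drawn is `O=[C:4]1[CH:5]=[C:8](F)[CH2:7]1>>O=[C:4]=[CH:5][C:8](F)=[CH2:7]`. As drawn, from left to right, this step is an electrocyclic ring opening of a cyclobutenone to a vinylketene.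

Reading across the arrow, C4-C7 breaks and the ring opens to a chain. C4-C5 rises to a double bond, and so does C8-C7, while C5-C8 drops to a single bond. In the product, C4 is the central carbon of the ketene unit and C7 is a methylene end, with the fluorine still on C8.

The drawing gives the bonds and leaves the energies open. How high is the saddle point that connects the ring and the chain? How far does that figure differ from one level of theory to another? And which sign does the reaction energy take at each level?

The saddle point and the minima on both sides were optimised at B3LYP-D3(BJ)/def2-SVP, and every other level enters as a single-point energy on those geometries. The setting, unless another is named: electronic energy, B3LYP-D3(BJ)/def2-SVP, the gas phase, with a barrier measured from the reactant at its lowest located minimum. For the opening of the ring, the calculation arrives at a barrier that comes to 21.9 kcal/mol in electronic energy above the reactant at its lowest located minimum at B3LYP-D3(BJ)/def2-SVP in the gas phase. The first of the single points yields a barrier that comes to 26.0 kcal/mol in electronic energy above the reactant at its lowest located minimum at M06-2X/6-31G(d)//B3LYP-D3(BJ)/def2-SVP in the gas phase. With the next basis set, the result is a barrier that comes to 24.5 kcal/mol in electronic energy above the reactant at its lowest located minimum at M06-2X/6-311+G(d,p)//B3LYP-D3(BJ)/def2-SVP in the gas phase. The remaining level brings a barrier that comes to 24.9 kcal/mol in electronic energy above the reactant at its lowest located minimum at PBE0-D3(BJ)/def2-SVP//B3LYP-D3(BJ)/def2-SVP in the gas phase.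

The two ends of the step come next. The optimised minima have a -5.1 kcal/mol reaction energy in electronic energy between the reactant and the product, each at its lowest located minimum at B3LYP-D3(BJ)/def2-SVP in the gas phase. The first single point on them gives a -1.8 kcal/mol reaction energy in electronic energy between the reactant and the product, each at its lowest located minimum at M06-2X/6-31G(d)//B3LYP-D3(BJ)/def2-SVP in the gas phase. The next basis set gives a -4.2 kcal/mol reaction energy in electronic energy between the reactant and the product, each at its lowest located minimum at M06-2X/6-311+G(d,p)//B3LYP-D3(BJ)/def2-SVP in the gas phase. The remaining level has a 0.1 kcal/mol reaction energy in electronic energy between the reactant and the product, each at its lowest located minimum at PBE0-D3(BJ)/def2-SVP//B3LYP-D3(BJ)/def2-SVP in the gas phase.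

Each barrier can now be set against the one from the level of the optimisation, taking the levels in the order used above. For the first single point, from B3LYP-D3(BJ)/def2-SVP to M06-2X/6-31G(d)//B3LYP-D3(BJ)/def2-SVP the barrier, counted from the reactant at its lowest located minimum, rises by 4.1 kcal/mol; both barriers are in electronic energy in the gas phase. For the next basis set, from B3LYP-D3(BJ)/def2-SVP to M06-2X/6-311+G(d,p)//B3LYP-D3(BJ)/def2-SVP the barrier, counted from the reactant at its lowest located minimum, rises by 2.6 kcal/mol; both barriers are in electronic energy in the gas phase. For the remaining level, from B3LYP-D3(BJ)/def2-SVP to PBE0-D3(BJ)/def2-SVP//B3LYP-D3(BJ)/def2-SVP the barrier, counted from the reactant at its lowest located minimum, rises by 3.0 kcal/mol; both barriers are in electronic energy in the gas phase.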